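The structures in `[CH:9]#[N+:8][CH2-:3].C[C:6]#[C:4]c1ccccn1>>C[C:6]1=[C:4](c2ccccn2)[CH:9]=[N:8][CH2:3]1` show which groups sit at the reacting atoms. In the first reactant, C9 carries one hydrogen and is joined to the positively charged N8, while C3 is a methylene end with the formal negative charge. In the second, C6 bears a methyl group and C4 bears a pyridine ring, attached at the carbon next to the ring nitrogen. C9-C4 and C3-C6 are the two new bonds. C9-N8 is drawn triple on the left and double on the right, and C4-C6 is drawn the same way. The product is a ring of five atoms with the pyridine ring on C4 and the methyl group on C6. The step drawn here, read from left to right, is a 1,3-dipolar cycloaddition of a nitrile ylide to an alkyne.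

How high is the barrier of this step, and what becomes of that number as the kind of energy changes? What do other levels make of the same geometries? Where does the path end?

Throughout, the level is ωB97M-V/def2-TZVP//B3LYP-D3(BJ)/def2-SVP in the gas phase and the energies are given in electronic energy, unless something else is named; a barrier is counted from the separated molecules. The saddle point carries a barrier of 10.4 kcal/mol in electronic energy above the separated molecules at ωB97M-V/def2-TZVP//B3LYP-D3(BJ)/def2-SVP in the gas phase.

Zero-point energy is the vibrational energy that every molecule keeps at absolute zero. With this term the step has a barrier of 11.4 kcal/mol in electronic energy with zero-point energy above the separated molecules at ωB97M-V/def2-TZVP//B3LYP-D3(BJ)/def2-SVP in the gas phase. As for the shift, going from electronic energy to electronic energy with zero-point energy at B3LYP-D3(BJ)/def2-SVP in the gas phase moves the barrier, counted from the separated molecules, by 1.0 kcal/mol, which counts as about the same.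

Enthalpy is the next kind, and the step has a barrier of 10.9 kcal/mol in enthalpy above the separated molecules at ωB97M-V/def2-TZVP//B3LYP-D3(BJ)/def2-SVP in the gas phase. For the shift, going from electronic energy to enthalpy at B3LYP-D3(BJ)/def2-SVP in the gas phase moves the barrier, counted from the separated molecules, by 0.5 kcal/mol, which counts as about the same.

Free energy comes next, where the step has a barrier of 23.1 kcal/mol in free energy (harmonic, 1 atm) above the separated molecules at ωB97M-V/def2-TZVP//B3LYP-D3(BJ)/def2-SVP in the gas phase. At the same time, going from electronic energy to free energy (harmonic, 1 atm) at B3LYP-D3(BJ)/def2-SVP in the gas phase raises the barrier, counted from the separated molecules, by 12.7 kcal/mol.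

The treatment of the low modes is a further choice, and it leads to a barrier of 23.4 kcal/mol in free energy (low modes after Grimme, 1 atm) above the separated molecules at ωB97M-V/def2-TZVP//B3LYP-D3(BJ)/def2-SVP in the gas phase. Here, going from electronic energy to free energy (low modes after Grimme, 1 atm) at B3LYP-D3(BJ)/def2-SVP in the gas phase raises the barrier, counted from the separated molecules, by 13.0 kcal/mol.

The standard state is another choice, which leads to a barrier of 21.2 kcal/mol in free energy (harmonic, 1 M) above the separated molecules at ωB97M-V/def2-TZVP//B3LYP-D3(BJ)/def2-SVP in the gas phase. In this case, going from electronic energy to free energy (harmonic, 1 M) at B3LYP-D3(BJ)/def2-SVP in the gas phase raises the barrier, counted from the separated molecules, by 10.8 kcal/mol.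

Both choices at once give a barrier of 21.5 kcal/mol in free energy (low modes after Grimme, 1 M) above the separated molecules at ωB97M-V/def2-TZVP//B3LYP-D3(BJ)/def2-SVP in the gas phase. For this pair, going from electronic energy to free energy (low modes after Grimme, 1 M) at B3LYP-D3(BJ)/def2-SVP in the gas phase raises the barrier, counted from the separated molecules, by 11.1 kcal/mol.

The method can be varied as well. Keeping the structures of the saddle point and of the minima on both sides as B3LYP-D3(BJ)/def2-SVP gave them, the barrier in electronic energy above the separated molecules in the gas phase is 7.7 kcal/mol at B3LYP-D3(BJ)/def2-SVP, 6.6 kcal/mol at B3LYP-D3(BJ)/6-31G(d), 10.7 kcal/mol at M06-2X/def2-TZVP, 10.0 kcal/mol at ωB97X-D/def2-SVP and 10.4 kcal/mol at ωB97M-V/def2-TZVP. Each result can also be read against the method that produced the geometries. Set against B3LYP-D3(BJ)/def2-SVP, B3LYP-D3(BJ)/6-31G(d)//B3LYP-D3(BJ)/def2-SVP lowers the barrier, counted from the separated molecules, by 1.1 kcal/mol, both in electronic energy in the gas phase. Set against B3LYP-D3(BJ)/def2-SVP, M06-2X/def2-TZVP//B3LYP-D3(BJ)/def2-SVP raises the barrier, counted from the separated molecules, by 3.0 kcal/mol, both in electronic energy in the gas phase. Set against B3LYP-D3(BJ)/def2-SVP, ωB97X-D/def2-SVP//B3LYP-D3(BJ)/def2-SVP raises the barrier, counted from the separated molecules, by 2.3 kcal/mol, both in electronic energy in the gas phase.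

The path ends with a reaction energy of -84.7 kcal/mol in electronic energy between the minima at the two ends of the path at B3LYP-D3(BJ)/def2-SVP in the gas phase. The calculation finds a reaction energy of -90.9 kcal/mol in electronic energy between the minima at the two ends of the path at ωB97M-V/def2-TZVP//B3LYP-D3(BJ)/def2-SVP in the gas phase.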